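The reactant `[CH:7]1=[CH:6]O[CH:1]=[N:4][NH:8]1` is a six-membered ring that holds one oxygen, two nitrogens and three carbons. The ring oxygen carries a carbon on either side, C1 and C6. C1 is drawn with a double bond to N4, and N4 is joined to N8, which bears a hydrogen. N8 is joined to C7, and C7 is drawn with a double bond to C6. The product `[CH-:7]1[NH+:8]=[N:4][C@@H:1]2O[C@H:6]12` keeps every one of these links and adds one. C1-C6 forms, so a ring of three atoms closes from C1, C6 and the oxygen. This small ring shares its new edge with a five-membered ring made of C1, N4, N8, C7 and C6. In the drawn product C6-C7 drops to a single bond, C1-N4 drops to a single bond, N4-N8 rises to a double bond, N8 carries a positive formal charge and C7 a negative one. No bond breaks.

From the structures alone, the forecaster expected a costly product. The forecaster reasoned that the small fused ring would be expensive to build and that the conjugated system of the reactant would be cut into localized pieces. It reasoned further that separated charges should be dear with no surroundings to support them. The forecaster concluded that the product should lie high above the reactant, and that the transition state should therefore look like the product. The barrier was expected to exceed that large cost of the product by some further amount. The forecaster thought that the electron shift would accompany the single new bond continuously, so that the path should show no resting place on the way.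

To follow the closure, two conventions are needed. For the energies, barriers are counted from the minimum at the reactant end of the path; unless something else is named they are given in electronic energy, in the gas phase, at B3LYP-D3(BJ)/def2-SVP. For the bonds, bond orders are Wiberg bond orders in the IAO basis. The quantity to watch is the distance across the oxygen, between C1 and C6. At the reactant end of the bond changes, 1% into the stretch of the path in which the bonds change, the electronic energy at B3LYP-D3(BJ)/def2-SVP in the gas phase stands at 5.2 kcal/mol above the minimum at the reactant end of the path; C1-C6 is 2.19 Å long (bond order 0.06). The next thing to look at is the same contact at the far end of that stretch, where the three-membered ring stands closed. There, 99% into that stretch the energy stands at 24.9 kcal/mol; C1-C6 is 1.59 Å long (bond order 0.79).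

Where between these two points does the top of the path lie? The calculation places it as follows: the transition state lies at 79% of the stretch of the path in which the bonds change. On its position, the blind forecast that the transition state would be late holds: judged by how far the bond changes have come, the transition state is late. On the course of the path, the forecast that the path would run in one stage holds: the path runs in one stage.

How high is the top? The calculation gives a barrier of 26.0 kcal/mol in electronic energy above the minimum at the reactant end of the path at B3LYP-D3(BJ)/def2-SVP in the gas phase. On the same geometries it gives a barrier of 25.3 kcal/mol in electronic energy above the minimum at the reactant end of the path at ωB97M-V/def2-TZVP//B3LYP-D3(BJ)/def2-SVP in the gas phase. On the height, the blind forecast of 52.0 kcal/mol for the barrier in electronic energy above the minimum at the reactant end of the path at B3LYP-D3(BJ)/def2-SVP in the gas phase came out 26.0 kcal/mol too high.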